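`N=[C:2]=[N:9]/[CH:5]=[CH:3]/N`

Which of C3-C2, C5-C3, C5-N9 and N9-C2 have to be made and which broken in `N=[C:2]=[N:9]/[CH:5]=[CH:3]/N>>[H]/N=[C:2]1\[N:9]=[CH:5][CH:3]1N`? What changes in this step is this: a carbon-carbon bond forms, a carbon-nitrogen single bond becomes a double bond, a carbon-carbon double bond becomes a single bond and a carbon-nitrogen double bond becomes a single bond; the class of this step holds steps that start from one molecule, taken from a public data set and computed anew, that share one pattern of such changes with it. Of a structure only the changing bonds, and which of them have an atom in common, decide on membership; 10 non-hydrogen atoms is the largest member's size.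

What is the reactant? It is an open chain. C2 stands between two nitrogens and is double-bonded to both: to N9 and to a terminal nitrogen that bears one hydrogen. N9 is single-bonded to C5, C5 is double-bonded to C3, and each of these two carbons bears one hydrogen. C3 also bears an amino group.

Which bond is new, and which bonds change their order? C3-C2 forms, between the carbon with the amino group and the carbon flanked by the two nitrogens. No bond breaks outright. C5-C3 drops to a single bond, C5-N9 rises to a double bond and N9-C2 drops to a single bond.

What is new in the product? It holds a ring of four atoms: C2, N9, C5 and C3. C2 bears an imino group outside the ring, C3 bears the amino group and one hydrogen, C5 bears one hydrogen and N9 bears none.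

The geometries come from B3LYP-D3(BJ)/def2-SVP; the barriers, electronic energies in the gas phase, count from the minimum at the reactant end of the path.

Between B3LYP/def2-SVP and B3LYP-D3(BJ)/def2-SVP this step's barrier moves by -0.5 kcal/mol: from 43.0 kcal/mol to 42.5 kcal/mol. Its class, 289 steps computed alike, has a median of -0.3 kcal/mol for that change, with eight of ten from -0.8 kcal/mol to +0.1 kcal/mol: this step lies inside that span. A small median move, -0.3 kcal/mol: the allowance is what to mind; for a next step computed alike expect the barrier at B3LYP-D3(BJ)/def2-SVP within 0.5 kcal/mol of its barrier at B3LYP/def2-SVP plus the class's median: in the class itself that held for eight of ten or more of the steps. If nothing is added, this step's barrier at B3LYP/def2-SVP is 0.5 kcal/mol off the one at B3LYP-D3(BJ)/def2-SVP; adding the median gives 42.7 kcal/mol and leaves 0.2 kcal/mol: within the allowance. This step is itself among the 289 steps counted.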